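`Clc1ccc([C:6]([CH2:1][O:5][CH:4]=[CH2:9])=[CH2:3])cc1`

One bond has to be made and one has to be broken: C9-C3 forms between the two terminal methylene carbons, and O5-C1 breaks at the ether oxygen. The reactant `Clc1ccc([C:6]([CH2:1][O:5][CH:4]=[CH2:9])=[CH2:3])cc1` carries both ends in one chain. C3 is the methylene end of the double bond at C6, the carbon that also bears the chlorophenyl ring. C9 is the methylene end of the vinyl group on O5. Between them run C6, C1, O5 and C4. The remaining four bonds of that chain trade places in the drawn structures. C4-O5 rises to a double bond and C1-C6 rises to a double bond. C9-C4 drops to a single bond and C6-C3 drops to a single bond. The product `Clc1ccc([C:6](=[CH2:1])[CH2:3][CH2:9][CH:4]=[O:5])cc1` is thus an aldehyde with a new methylene group at C1, and the chlorophenyl ring stays on C6 throughout. At the saddle point the reacting atoms form a ring of six atoms with a chair shape. The saddle point and the minima on both sides of it were optimised at B3LYP-D3(BJ)/def2-SVP in the gas phase, and each of the other levels is a single point on those geometries. Two questions are open. How high is the barrier at the geometry's own level? What does each of the other levels give for the same step? A convention comes before any energy: unless something else is named, an energy here is an electronic energy at B3LYP-D3(BJ)/def2-SVP in the gas phase, and a barrier is counted from the reactant at its lowest located minimum. For the chair saddle point, the barrier in electronic energy above the reactant at its lowest located minimum in the gas phase, always with the saddle point and the minima on both sides as optimised at B3LYP-D3(BJ)/def2-SVP, comes to 26.1 kcal/mol at B3LYP-D3(BJ)/def2-SVP, 27.6 kcal/mol at B3LYP/6-31G(d), 30.5 kcal/mol at M06-2X/6-311+G(d,p), 27.3 kcal/mol at PBE0-D3(BJ)/def2-TZVP and 31.1 kcal/mol at ωB97X-D/def2-TZVP.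

The energy of the step as a whole is a separate question. At the geometry's own level the calculation finds a -17.8 kcal/mol reaction energy in electronic energy between the separate, relaxed molecules of the two sides at B3LYP-D3(BJ)/def2-SVP in the gas phase. Next stands a -17.7 kcal/mol reaction energy in electronic energy between the separate, relaxed molecules of the two sides at B3LYP/6-31G(d)//B3LYP-D3(BJ)/def2-SVP in the gas phase. Then comes a -17.4 kcal/mol reaction energy in electronic energy between the separate, relaxed molecules of the two sides at M06-2X/6-311+G(d,p)//B3LYP-D3(BJ)/def2-SVP in the gas phase. The fourth value is a -18.9 kcal/mol reaction energy in electronic energy between the separate, relaxed molecules of the two sides at PBE0-D3(BJ)/def2-TZVP//B3LYP-D3(BJ)/def2-SVP in the gas phase. The list closes with a -19.5 kcal/mol reaction energy in electronic energy between the separate, relaxed molecules of the two sides at ωB97X-D/def2-TZVP//B3LYP-D3(BJ)/def2-SVP in the gas phase.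

How does each barrier stand against that of the geometry's own level? Set against B3LYP-D3(BJ)/def2-SVP, B3LYP/6-31G(d)//B3LYP-D3(BJ)/def2-SVP raises the barrier, counted from the reactant at its lowest located minimum, by 1.5 kcal/mol, both in electronic energy in the gas phase. Set against B3LYP-D3(BJ)/def2-SVP, M06-2X/6-311+G(d,p)//B3LYP-D3(BJ)/def2-SVP raises the barrier, counted from the reactant at its lowest located minimum, by 4.3 kcal/mol, both in electronic energy in the gas phase. Set against B3LYP-D3(BJ)/def2-SVP, PBE0-D3(BJ)/def2-TZVP//B3LYP-D3(BJ)/def2-SVP raises the barrier, counted from the reactant at its lowest located minimum, by 1.2 kcal/mol, both in electronic energy in the gas phase. Set against B3LYP-D3(BJ)/def2-SVP, ωB97X-D/def2-TZVP//B3LYP-D3(BJ)/def2-SVP raises the barrier, counted from the reactant at its lowest located minimum, by 5.0 kcal/mol, both in electronic energy in the gas phase.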